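Student: How high is the barrier of this cycloaddition, and how far does the answer depend on the level of theory that I quote?

Tutor: Start with the bonds, read from the labelled reaction `CC(C)(C)[CH:3]=[N+:6]=[N-:1].CS[CH:9]=[CH2:8]>>CS[C@@H:9]1[N:1]=[N:6][C@H:3](C(C)(C)C)[CH2:8]1`. Two new bonds are needed: C3-C8 forms, and N1-C9 forms. C3 is the carbon of `CC(C)(C)[CH:3]=[N+:6]=[N-:1]` that carries the tert-butyl group, and N1 is the terminal nitrogen of the same molecule, with N6 between them. C8 is the methylene end of `[CH2:8]=[CH:9]SC`, and C9 is the carbon that bears the methylthio group. Within the two partners, C3-N6 drops to a single bond and C8-C9 drops to a single bond. No bond is cut outright. The product `CS[C@H:9]1[CH2:8][C@@H:3](C(C)(C)C)[N:6]=[N:1]1` is drawn as a ring of five members, with the sulfur group on the carbon next to N1 and the tert-butyl group on the carbon next to N6.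

At the saddle point the reacting atoms N1, N6, C3, C8 and C9 form a ring of five atoms. That much can be read from the structures. What stays open is a matter of energy. How high does the saddle point lie above the two separated molecules? What does ring closure give back? And what becomes of these numbers when the same structures are handed to other levels?

A convention has to come in at this point: the level is B3LYP-D3(BJ)/def2-SVP in the gas phase and the energies are given in electronic energy, unless something else is named; a barrier is counted from the separated molecules. The saddle point and the minima on both sides were optimised at that level, and every other level is a single point on those structures.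

For the geometry's own level the calculation finds a barrier of 7.8 kcal/mol in electronic energy above the separated molecules at B3LYP-D3(BJ)/def2-SVP in the gas phase. Ring closure comes with a reaction energy of -37.1 kcal/mol in electronic energy between the separate, relaxed molecules of the two sides at B3LYP-D3(BJ)/def2-SVP in the gas phase.

Now the other levels, one name at a time. The next one yields a barrier of 15.5 kcal/mol in electronic energy above the separated molecules at B3LYP/6-31G(d)//B3LYP-D3(BJ)/def2-SVP in the gas phase. As for the shift, going from B3LYP-D3(BJ)/def2-SVP to B3LYP/6-31G(d)//B3LYP-D3(BJ)/def2-SVP, in electronic energy in the gas phase, raises the barrier, counted from the separated molecules, by 7.7 kcal/mol. Its value for the ring closure is a reaction energy of -32.4 kcal/mol in electronic energy between the separate, relaxed molecules of the two sides at B3LYP/6-31G(d)//B3LYP-D3(BJ)/def2-SVP in the gas phase.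

Then the triple-zeta single point, which has a barrier of 11.0 kcal/mol in electronic energy above the separated molecules at B3LYP-D3(BJ)/def2-TZVP//B3LYP-D3(BJ)/def2-SVP in the gas phase. Here going from B3LYP-D3(BJ)/def2-SVP to B3LYP-D3(BJ)/def2-TZVP//B3LYP-D3(BJ)/def2-SVP, in electronic energy in the gas phase, raises the barrier, counted from the separated molecules, by 3.2 kcal/mol.

Next the two levels with the second functional name. With these structures one obtains a barrier of 7.2 kcal/mol in electronic energy above the separated molecules at PBE0-D3(BJ)/def2-SVP//B3LYP-D3(BJ)/def2-SVP in the gas phase. In this case going from B3LYP-D3(BJ)/def2-SVP to PBE0-D3(BJ)/def2-SVP//B3LYP-D3(BJ)/def2-SVP, in electronic energy in the gas phase, moves the barrier, counted from the separated molecules, by 0.5 kcal/mol, which counts as about the same. For its partner, going from B3LYP-D3(BJ)/def2-SVP to PBE0-D3(BJ)/def2-TZVP//B3LYP-D3(BJ)/def2-SVP, in electronic energy in the gas phase, raises the barrier, counted from the separated molecules, by 2.0 kcal/mol.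

One level remains, and the computed value there is a barrier of 12.3 kcal/mol in electronic energy above the separated molecules at ωB97M-V/def2-TZVP//B3LYP-D3(BJ)/def2-SVP in the gas phase. Against the geometry's own level, going from B3LYP-D3(BJ)/def2-SVP to ωB97M-V/def2-TZVP//B3LYP-D3(BJ)/def2-SVP, in electronic energy in the gas phase, raises the barrier, counted from the separated molecules, by 4.5 kcal/mol.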